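`FC(c1c2c([c:4](c(nn2)-c2ccc(cc2)-c2ccccc2CN(C)C)[O-:9])n(n1)-c1ccc2c(c(N)no2)c1)(F)F.C=C[CH2:1][Br:3]`

The bonds to settle are O9-C1 and C1-Br3, and you read them off the drawn reaction: `FC(c1c2c([c:4](c(nn2)-c2ccc(cc2)-c2ccccc2CN(C)C)[O-:9])n(n1)-c1ccc2c(c(N)no2)c1)(F)F.C=C[CH2:1][Br:3]>>C(=C)[CH2:1][O:9][c:4]1c2c(c(nn2-c2ccc3c(c(N)no3)c2)C(F)(F)F)nnc1-c1ccc(-c2ccccc2CN(C)C)cc1.[Br-:3]`. O9-C1 forms and C1-Br3 breaks. The change drawn is an SN2 attack on an alkyl halide by an aryloxide.

What sits at the reacting atoms? C1 is a methylene carbon, bonded to Br3 and to one carbon of a carbon-carbon double bond. O9 bears the formal negative charge and is bonded to C4, a member of a six-membered ring with two adjacent nitrogens. The ring carbon next to C4 carries a benzene ring.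

So what do you want to know? How long are O9-C1 and C1-Br3 at the saddle point, how much bond is there in each, and how high is the barrier?

Take the breaking bond. The reactant has a C1-Br3 distance of 1.98 Å at the path's start. The transition state shows lengths of 2.07 Å for O9-C1 and 2.51 Å for C1-Br3 at the transition state. On the product side, the computation gives O9-C1 measuring 1.46 Å at the end of the path.

How much bond do those saddle-point lengths carry? For the next numbers, GFN2-xTB gave both the charges and the Wiberg bond orders. The saddle point carries a bond order of 0.26 for O9-C1 at the saddle point and a bond order of 0.45 for C1-Br3. What of C4-O9, the bond between the oxygen and the ring? The same structure has a bond order of 1.36 for C4-O9.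

Which partner gives electrons? The substrate has given up charge at the saddle point, and the allyl bromide has taken up charge at the transition state.

Now, what is the barrier? For the energies, barriers start from the two partners' complex, as gas-phase free energy (1 atm, 298 K, low modes after Grimme), except where stated. The neural network potential OrbMol v2 provided energies and structures. The step comes out with a barrier of 15.6 kcal/mol. A single initial conformer underlies the barrier. The potential mimics ωB97M-V/def2-TZVPD.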